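`[CH:7]#[N+:6][NH-:3].CN(c1ccccc1)[C:9]#[N:2]`

In both reactions the cyano carbon C9 is attached to an amino nitrogen, and that nitrogen bears a methyl group and a second group: phenyl in `CN(C#N)c1ccccc1`, ethyl in `CCN(C)C#N`. The other reactant is the same in both cases, `[CH:7]#[N+:6][NH-:3]`, a chain of three atoms: C7 carries one hydrogen, N3 carries another, and N6 stands between them with a formal positive charge, while N3 has a formal negative one. For the phenyl member the reaction as drawn is `[CH:7]#[N+:6][NH-:3].CN(c1ccccc1)[C:9]#[N:2]>>CN(c1ccccc1)[c:9]1[nH:3][n:6][cH:7][n:2]1`. C7 is joined to the cyano nitrogen N2 and N3 is joined to C9, so a ring of five atoms closes through C9, N3, N6, C7 and N2. Two bonds form, C7-N2 and N3-C9. In the drawn product C9 and N2 are no longer linked by a triple bond, and the same goes for C7 and N6.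

The exchanged group stands on neither forming bond. It sits on the amino nitrogen, next to C9, an atom that gains a bond, while the amino nitrogen itself forms no new bond. The methyl group beside it stays in place in both members. What does the exchange of ethyl for phenyl do to the barrier? And what does it do at C9, next to the group, and at N2, at the other end of the cyano group?

Unless something else is named, an energy here is an electronic energy at ωB97M-V/def2-TZVP on geometries from B3LYP-D3(BJ)/def2-SVP in the gas phase, and a barrier is counted from the separated molecules. In the calculation, from the ethyl member to the phenyl member the barrier in electronic energy above the separated molecules at ωB97M-V/def2-TZVP//B3LYP-D3(BJ)/def2-SVP in the gas phase goes up by 2.6 kcal/mol, from 6.9 kcal/mol to 9.5 kcal/mol.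

Each transition state is now read bond by bond, through bond orders: the bond orders are of Wiberg's kind, in the IAO basis, at B3LYP-D3(BJ)/def2-SVP. At the saddle point of either member the reacting atoms form a ring of five atoms, and the transition state is early in both members. The bond to take up now is N3-C9, which ends on the carbon attached to the amino nitrogen. How far has it come in each member? The share of its change in bond order that N3-C9 has made at the transition state of the phenyl member, 12%, is larger than that at the transition state of the ethyl member, 6%. The other forming bond is C7-N2, and the two members are about the same in the mean share of their change in bond order that the two forming bonds have made and the share of its change in bond order that C7-N2 has made, all at the transition state. Which of the two bonds is further along in the ethyl member? At the transition state of the ethyl member, N3-C9 is less advanced than C7-N2. How evenly do the two bonds change in each member? The synchronicity at the transition state of the ethyl member, 0.36, is smaller than that at the transition state of the phenyl member, 0.65.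

The step ends at `CN(c1ccccc1)c1ncn[nH]1` and `CCN(C)c1ncn[nH]1`, and the reaction energy in electronic energy between the separate, relaxed molecules of the two sides at ωB97M-V/def2-TZVP//B3LYP-D3(BJ)/def2-SVP in the gas phase for the phenyl member, -87.2 kcal/mol, is higher than that for the ethyl member, -88.4 kcal/mol. One comparison remains, on the barriers once more: the barrier in electronic energy above the separated molecules at B3LYP-D3(BJ)/def2-SVP in the gas phase for the phenyl member, 6.7 kcal/mol, is higher than that for the ethyl member, 3.7 kcal/mol.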